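The bonds to make and to break are named by the labels of `[H]/N=C1/C[C:1](=O)[N:8]1/[CH:7]=[N:4]/[H]>>[H]/N=C1/C[C:1](=O)[NH:4][CH:7]=[N:8]1`: N4-C1 forms and C1-N8 breaks. The class of this step gathers steps that start from one molecule, drawn from two public data sets and recomputed alike, in each of which, as here, a carbon-nitrogen bond forms, a carbon-nitrogen bond breaks, a carbon-nitrogen single bond becomes a double bond and a carbon-nitrogen double bond becomes a single bond. Membership goes by the changing bonds and by which of them share an atom, not by what else the molecule bears; the largest member has 9 non-hydrogen atoms. The reactant is built on a four-membered ring of C1, N8, a carbon bearing an exocyclic imino group, and a methylene carbon. C1 is a carbonyl carbon, joined to its oxygen, to the methylene carbon and to N8. N8 bears no hydrogen: its three neighbours are C1, the imino-bearing ring carbon and C7. C7 stands outside the ring, bears one hydrogen and is double-bonded to N4, and N4 ends this side chain with one hydrogen of its own. N4 is linked to C1 through C7 and N8. At the saddle point, the reacting atoms N4, C1, N8 and C7 form a ring of four atoms. In the step, C7-N8 rises to a double bond and N4-C7 drops to a single bond. The product has a six-membered ring, in which N4 and C7 are now ring members between C1 and N8. N4 bears C1, C7 and its hydrogen, while N8 now has two neighbours, C7 and the imino-bearing ring carbon. On geometries from B3LYP-D3(BJ)/def2-SVP throughout: electronic energies in the gas phase, with barriers from the minimum at the reactant end of the path. This step's barrier is 49.2 kcal/mol at B3LYP/def2-SVP and 48.2 kcal/mol at B3LYP-D3(BJ)/def2-SVP: it moves by -1.0 kcal/mol. For that change the class's median is 0.0 kcal/mol over 83 steps computed alike; eight of ten lie between -0.8 kcal/mol and +0.7 kcal/mol; this step lies under the lower end of that span. In the median the class hardly moves, by 0.0 kcal/mol: what matters is the allowance; what carries over to a next step computed alike is the barrier at B3LYP/def2-SVP plus the class's median, with an allowance of 0.8 kcal/mol, as an estimate of the barrier at B3LYP-D3(BJ)/def2-SVP: eight of ten or more of the counted steps lay inside. Left as it stands, this step's 49.2 kcal/mol at B3LYP/def2-SVP lies 1.0 kcal/mol from its barrier at B3LYP-D3(BJ)/def2-SVP; once the median is added the distance is 1.0 kcal/mol (the sum: 49.2 kcal/mol): outside the allowance. This step is one of the 83 steps counted.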